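The bonds at stake stand in the labelled reaction `C[Si](C)(C)[C:3]([CH2:5][SiH:4](C)C)=[O:6]>>C[Si](C)(C)[C:3](=[CH2:5])[O:6][SiH:4](C)C`: Si4-O6 has to be made and Si4-C5 has to be broken. The step drawn here, read from left to right, is a 1,3-shift of a silyl group from carbon to oxygen. The reactant `C[SiH:4](C)[CH2:5][C:3](=[O:6])[Si](C)(C)C` is an acylsilane. Its carbonyl group is the unit of C3 and O6, drawn with a double bond, and C3 bears two other substituents. One is a trimethylsilyl group, attached to C3 through its silicon atom; this attachment is drawn on both sides of the arrow. The other is the methylene carbon C5, which carries two hydrogens and is joined by single bonds to C3 and to Si4. Si4 is the silicon of a dimethylsilyl group: beyond C5 it bears two methyl groups and one hydrogen. O6 is bonded to C3 alone. Read along the chain, the four reacting atoms are Si4, C5, C3 and O6, with Si4 and O6 at its two ends and no bond between them in the reactant. The molecule holds two silicon atoms, and the one that changes its partner is Si4. In the step, Si4-O6 forms and Si4-C5 breaks. C5-C3 rises to a double bond and C3-O6 drops to a single bond. In the product `[CH2:5]=[C:3]([O:6][SiH:4](C)C)[Si](C)(C)C`, a silyl enol ether, O6 links C3 and Si4, C5 is a methylene end bearing two hydrogens, C3 carries the trimethylsilyl group, and Si4 bears its two methyl groups and its hydrogen. In this class one molecule passes through the saddle point; level, geometries and harmonic frequencies: B3LYP-D3(BJ)/def2-SVP, gas phase; both barriers count from the reactant at its lowest located minimum. Added here is the change in zero-point energy, the energy that a molecule's vibrations keep even at absolute zero. This reaction's barrier: 33.0 kcal/mol in electronic energy, 32.1 kcal/mol with zero-point energy; the correction is -0.9 kcal/mol. In the 135 reactions counted for this class the median correction is -1.0 kcal/mol, four in five from -1.2 kcal/mol to -0.8 kcal/mol. For a further reaction of the class: its electronic barrier less 1.0 kcal/mol, margin 0.2 kcal/mol: enough in at least four of five counted reactions. Here: 33.0 kcal/mol less 1.0 kcal/mol leaves 32.0 kcal/mol, against 32.1 kcal/mol computed: 0.1 kcal/mol apart, inside the margin.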